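Which of its two ring neighbours does the formyl group move to in this molecule?

Start with the ring as drawn: `COc1ccccc1[C:5]1=[CH:8][CH:7]=[CH:2][C@:1]1(C)[CH:6]=O`. It has five ring carbons, in the order C1, C2, C7, C8, C5. C1 is the saturated one, and it carries a methyl group and the formyl group, whose carbon is C6. The ring double bonds are C5-C8 and C2-C7. C1 has two ring neighbours. C2 bears a hydrogen, and C5 bears the ortho-methoxyphenyl group.

That gives a fork with two paths. One is the shift away from the group: `COc1ccccc1[C:5]1=[CH:8][CH:7]=[CH:2][C@:1]1(C)[CH:6]=O>>COc1ccccc1[C:5]1=[C:1](C)[C@@H:2]([CH:6]=O)[CH:7]=[CH:8]1`. On this path C6-C2 forms and C6-C1 breaks. C1-C5 and C7-C8 rise to double bonds, while C2-C7 and C8-C5 drop to single bonds. The other is the shift onto the substituted carbon: `COc1ccccc1[C:5]1=[CH:8][CH:7]=[CH:2][C@@:1]1(C)[CH:6]=O>>COc1ccccc1[C@:5]1([CH:6]=O)[CH:8]=[CH:7][CH:2]=[C:1]1C`. This path is drawn from the mirror image of the reactant above, but either enantiomer can take either path. Here C6-C5 forms and C6-C1 breaks. C1-C2 and C8-C7 rise to double bonds, while C5-C8 and C7-C2 drop to single bonds. C5 then carries both the aryl group and the formyl group.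

The forecaster pictured C6 bridging two ring carbons at the saddle point, with the ring electrons shared as a delocalised fragment. The forecaster argued that an aryl group on a conjugated ring carbon would support that fragment. On the shift away from the group, the aryl ring was thought to stay in conjugation throughout. The forecaster mistakenly thought that the product of that path should also gain conjugation between the aryl ring and the diene, though the two are already conjugated in the reactant. On the other path, the aryl group would ride on the atom under attack and end up on a saturated centre. The forecaster judged that the shift away from the group would have the lower barrier, and that the gap would be clear.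

For the energies, the level is ωB97M-V/def2-TZVP//B3LYP-D3(BJ)/def2-SVP in the gas phase and the energies are given in electronic energy, unless something else is named; a barrier is counted from the reactant at its lowest located minimum. On the direction of the shift, the blind forecast that the shift away from the group path would have the lower barrier holds: the barrier in electronic energy above the reactant at its lowest located minimum at ωB97M-V/def2-TZVP//B3LYP-D3(BJ)/def2-SVP in the gas phase on the shift away from the group path, 15.1 kcal/mol, is lower than that on the shift onto the substituted carbon path, 16.8 kcal/mol. The size of the gap comes next: the blind forecast of 3.0 kcal/mol for the gap by which the shift away from the group path would lie below the other, both barriers taken in electronic energy above the reactant at its lowest located minimum at ωB97M-V/def2-TZVP//B3LYP-D3(BJ)/def2-SVP in the gas phase, came out 1.3 kcal/mol too large, which counts as a hit. The shift away from the group path is favoured over the shift onto the substituted carbon path, of the paths computed, and the barrier in electronic energy above the reactant at its lowest located minimum at ωB97M-V/def2-TZVP//B3LYP-D3(BJ)/def2-SVP in the gas phase of the shift away from the group path lies 1.7 kcal/mol below that of the shift onto the substituted carbon path.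

Now look inside the two saddle points. To say how far a bond has come, we need a measure, and by bond order is meant the Wiberg bond order in the IAO basis, at B3LYP-D3(BJ)/def2-SVP.

Take the shift away from the group. Its saddle point has 1.84 Å for C6-C2 and 1.86 Å for C6-C1 at the transition state of the shift away from the group path. C6-C2 has made 49% of its change in bond order, and C6-C1 has made 54% of its change in bond order. In short, at the transition state of the shift away from the group path, C6-C1 and C6-C2 are about equally far along.

Turn now to the shift onto the substituted carbon. Its saddle point has 1.89 Å for C6-C5 and 1.91 Å for C6-C1 at the transition state of the shift onto the substituted carbon path. C6-C5 has made 46% of its change in bond order, and C6-C1 has made 57% of its change in bond order.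

C6-C1 breaks on both paths, and this shared bond can be set side by side. In length, C6-C1 at the transition state of the shift away from the group path, 1.86 Å, is shorter than that bond at the transition state of the shift onto the substituted carbon path, 1.91 Å. In progress, the share of its change in bond order that C6-C1 has made at the transition state of the shift onto the substituted carbon path, 57%, and that at the transition state of the shift away from the group path, 54%, are about the same. As for the position on the path, the transition state is central in both paths.

Beyond the saddle points stand the two products, `COc1ccccc1C1=C(C)[C@@H](C=O)C=C1` and `COc1ccccc1[C@]1(C=O)C=CC=C1C`. For these two, the reaction energy in electronic energy between the separate, relaxed molecules of the two sides at ωB97M-V/def2-TZVP//B3LYP-D3(BJ)/def2-SVP in the gas phase on the shift onto the substituted carbon path, 4.6 kcal/mol, is higher than that on the shift away from the group path, 1.3 kcal/mol.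

Finally, on the level of the geometries, the barrier in electronic energy above the reactant at its lowest located minimum at B3LYP-D3(BJ)/def2-SVP in the gas phase on the shift onto the substituted carbon path, 17.7 kcal/mol, is higher than that on the shift away from the group path, 15.4 kcal/mol.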